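In `C[C:2]#[N+][CH-:1][C:3](C(=O)C(F)(F)F)=[C:8](C)[CH3:7]>>C/[CH:2]=N/[CH:1]=[C:3](/C(=O)C(F)(F)F)[C:8](C)=[CH2:7]`, one bond forms, H7-C2, and one breaks, H7-C7. The step drawn here, read from left to right, is a [1,6] shift of hydrogen from a methyl group, cis to the dipole on the far carbon of the vinyl group, to the nitrile carbon of a C-vinyl nitrile ylide, giving a 2-azatriene. H7 starts on C7, the carbon of a methyl group on C8, and ends on C2, the nitrile carbon, which also carries a methyl group. Between C7 and C2 the chain runs through C8, C3, C1 and the nitrogen atom, and C3 also bears the trifluoroacetyl group. Along this chain, C7-C8 rises to a double bond, C3-C1 rises to a double bond, C8-C3 drops to a single bond and the triple bond between C2 and the nitrogen atom drops to a double bond. The formal charges on the nitrogen atom and on C1 are gone in the product, a neutral chain with a methylene end on C8.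

How high is the saddle point that carries H7 from C7 to C2? How does that number change when the method changes on fixed structures, and when a continuum solvent surrounds the molecule? What energy separates reactant and product?

For the energies of this step, unless something else is named, barriers are counted from the reactant at its lowest located minimum and given in electronic energy, in the gas phase, at ωB97M-V/def2-TZVP//B3LYP-D3(BJ)/def2-SVP. The hydrogen shift from C7 to C2 has a barrier of 10.8 kcal/mol at ωB97M-V/def2-TZVP//B3LYP-D3(BJ)/def2-SVP in the gas phase, in electronic energy, above the reactant at its lowest located minimum. The structures can stay fixed while the method changes. Keeping the structures of the saddle point and of the minima on both sides as B3LYP-D3(BJ)/def2-SVP gave them, the barrier in electronic energy above the reactant at its lowest located minimum in the gas phase is 7.7 kcal/mol at B3LYP-D3(BJ)/def2-SVP, 6.7 kcal/mol at PBE0-D3(BJ)/def2-TZVP, 9.8 kcal/mol at ωB97X-D/6-311+G(d,p) and 10.8 kcal/mol at ωB97M-V/def2-TZVP. Two of these values can be read against the method that supplied the geometries. Set against B3LYP-D3(BJ)/def2-SVP, PBE0-D3(BJ)/def2-TZVP//B3LYP-D3(BJ)/def2-SVP moves the barrier, counted from the reactant at its lowest located minimum, by 1.0 kcal/mol: the two values count as about the same; both barriers are in electronic energy in the gas phase. Set against B3LYP-D3(BJ)/def2-SVP, ωB97X-D/6-311+G(d,p)//B3LYP-D3(BJ)/def2-SVP raises the barrier, counted from the reactant at its lowest located minimum, by 2.1 kcal/mol; both barriers are in electronic energy in the gas phase.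

Two solvents, each in two continuum models, come last. For the first solvent, at B3LYP-D3(BJ)/def2-SVP, in electronic energy, a conductor-like polarizable continuum model of acetonitrile in place of the gas phase moves the barrier, counted from the reactant at its lowest located minimum, by 0.0 kcal/mol: the two values count as about the same, and at B3LYP-D3(BJ)/def2-SVP, in electronic energy, the SMD (solvation model based on density) continuum model of acetonitrile in place of the gas phase moves the barrier, counted from the reactant at its lowest located minimum, by 0.7 kcal/mol: the two values count as about the same. For the second solvent, at B3LYP-D3(BJ)/def2-SVP, in electronic energy, a conductor-like polarizable continuum model of toluene in place of the gas phase moves the barrier, counted from the reactant at its lowest located minimum, by 0.1 kcal/mol: the two values count as about the same, and at B3LYP-D3(BJ)/def2-SVP, in electronic energy, the SMD (solvation model based on density) continuum model of toluene in place of the gas phase moves the barrier, counted from the reactant at its lowest located minimum, by 0.7 kcal/mol: the two values count as about the same.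

From the saddle point the path runs on to the product `C=C(C)/C(=C\N=C\C)C(=O)C(F)(F)F`. The step has a reaction energy of -22.8 kcal/mol at B3LYP-D3(BJ)/def2-SVP in the gas phase, in electronic energy, between the minima at the two ends of the path. The step has a reaction energy of -28.2 kcal/mol at ωB97M-V/def2-TZVP//B3LYP-D3(BJ)/def2-SVP in the gas phase, in electronic energy, between the minima at the two ends of the path.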